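What has to be made here, and what has to be broken? In `c1csc([C:5]#[N+:9][O-:4])c1.CS[C:3]#[C:8]C>>CS[c:3]1[c:5](-c2cccs2)[n:9][o:4][c:8]1C` two bonds must form, C5-C3 and O4-C8, and nothing drawn on the left has to break outright. C5-N9 and C3-C8 are triple bonds on the left; on the right both stand in a ring of five atoms, C3, C5, N9, O4 and C8. The thiophene ring stays on C5, the methylthio group on C3 and the methyl group on C8. As drawn, from left to right, this step is a 1,3-dipolar cycloaddition of a nitrile oxide to an alkyne.

A sceptic asks what stands behind any barrier for this step. Where were the structures found? The saddle point and the minima on both sides were optimised at B3LYP-D3(BJ)/def2-SVP in gas phase, and each other level here is a single point on those structures. Two questions are open. How high is the climb from the two separated molecules to the saddle point, and how far does that figure depend on the level one asks? Does the energy of the whole step depend on the level too?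

Here the level is B3LYP-D3(BJ)/def2-SVP in the gas phase, energies are told in electronic energy and a barrier is measured from the separated molecules, save where something else is named. The climb to the saddle point comes out as a barrier of 9.8 kcal/mol at B3LYP-D3(BJ)/def2-SVP in the gas phase, in electronic energy, above the separated molecules. What does a level with another name give for the same saddle point? The single point on those structures yields a barrier of 16.3 kcal/mol at B3LYP/6-31G(d)//B3LYP-D3(BJ)/def2-SVP in the gas phase, in electronic energy, above the separated molecules. A third level, on the same structures, gives a barrier of 12.1 kcal/mol at B3LYP-D3(BJ)/def2-TZVP//B3LYP-D3(BJ)/def2-SVP in the gas phase, in electronic energy, above the separated molecules.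

And the product side? The step as a whole carries a -81.5 kcal/mol reaction energy at B3LYP-D3(BJ)/def2-SVP in the gas phase, in electronic energy, between the separate, relaxed molecules of the two sides. The same structures also yield a -75.0 kcal/mol reaction energy at B3LYP/6-31G(d)//B3LYP-D3(BJ)/def2-SVP in the gas phase, in electronic energy, between the separate, relaxed molecules of the two sides. Beside these stands a -74.8 kcal/mol reaction energy at B3LYP-D3(BJ)/def2-TZVP//B3LYP-D3(BJ)/def2-SVP in the gas phase, in electronic energy, between the separate, relaxed molecules of the two sides.

How large is each gap in the barrier, counted against the level at which the structures were found? Set against B3LYP-D3(BJ)/def2-SVP, B3LYP/6-31G(d)//B3LYP-D3(BJ)/def2-SVP raises the barrier, counted from the separated molecules, by 6.5 kcal/mol; both barriers are in electronic energy in the gas phase. Set against B3LYP-D3(BJ)/def2-SVP, B3LYP-D3(BJ)/def2-TZVP//B3LYP-D3(BJ)/def2-SVP raises the barrier, counted from the separated molecules, by 2.3 kcal/mol; both barriers are in electronic energy in the gas phase. Outside that comparison, for steps of this kind the more reliable ωB97M-V/def2-TZVP puts the reaction energy about 10 kcal/mol lower than B3LYP-D3(BJ)/def2-TZVP does, which would make it about -85 kcal/mol for this step.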